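`C[C@H:7](c1c(F)c(F)c(F)c(F)c1F)[OH:8].C1C[C:2](=[O:9])C1`

On the alcohol side, C7 carries a methyl group, a pentafluorophenyl ring, the hydroxyl oxygen O8 and the hydrogen H7, and O8 in turn carries H8. The other partner is a ketone whose carbonyl group sits in a four-membered carbon ring. Its carbonyl carbon is C2, flanked by two ring methylene groups, and its oxygen is O9. The reaction as drawn is `C[C@H:7](c1c(F)c(F)c(F)c(F)c1F)[OH:8].C1C[C:2](=[O:9])C1>>C[C:7](c1c(F)c(F)c(F)c(F)c1F)=[O:8].C1C[CH:2]([OH:9])C1`. As drawn, from left to right, this step is an uncatalysed transfer of two hydrogens from an alcohol to a carbonyl group. In the drawing, H7 passes from C7 to C2 and H8 passes from O8 to O9. H7-C7 and O8-H8 break, H7-C2 and H8-O9 form, C7-O8 rises to a double bond, and C2-O9 drops to a single bond.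

The forecaster reasoned that the barrier would have to pay for both hydrogens being in flight at once. The forecaster thought that the electron-withdrawing ring on C7 would make C7 a poorer hydride donor and that C2 would rehybridize gladly to a tetrahedral centre. It reasoned that these two effects should roughly cancel, so the transition state should sit centrally. The forecaster argued that C2 could take the hydride only once it had begun to pyramidalize, so H7-C7 should change before H7-C2. It concluded that all four bond changes would pass through one cyclic arrangement with a single saddle, so the path should run in one stage.

The level is B3LYP-D3(BJ)/def2-SVP in the gas phase, the energies are given in electronic energy and a barrier is counted from the complex of the two partners, unless something else is named. Bond orders are Wiberg bond orders in the IAO basis. H7 and H8 are the atoms to watch along the path, and at 4% of the stretch of the path in which the bonds change, the electronic energy at B3LYP-D3(BJ)/def2-SVP in the gas phase is 15.8 kcal/mol above the complex of the two partners, with H7-C2 at 1.83 Å (bond order 0.06), H8-O9 at 1.64 Å (0.11), H7-C7 at 1.10 Å (0.86), O8-H8 at 0.98 Å (0.76).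

Where does the transition state lie on this stretch? The transition state is reached at 49% of the stretch of the path in which the bonds change. How far along are the bonds there? H7-C2, H8-O9, H7-C7 and O8-H8 are about equally far along at the transition state. For the position of the saddle point, the blind forecast that the transition state would be central holds: early or late is judged here by the bond orders: on average the four forming and breaking bonds have come 50% of their way at the transition state (early under 40%, late over 60%), which makes it central; the place on the way, in per cent of the stretch, is a second measure.

The climb to the saddle point comes out as a 40.8 kcal/mol barrier at ωB97M-V/def2-TZVP//B3LYP-D3(BJ)/def2-SVP in the gas phase, in electronic energy, above the complex of the two partners. The path's own profile carries a 34.8 kcal/mol barrier at B3LYP-D3(BJ)/def2-SVP in the gas phase, in electronic energy, above the complex of the two partners. The blind forecast of 31.0 kcal/mol for the barrier in electronic energy above the complex of the two partners at B3LYP-D3(BJ)/def2-SVP in the gas phase lies 3.8 kcal/mol under the calculated value.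

Do the bonds change together or one after the other? Along the path H7-C7 and O8-H8 change together. On the two bonds at H7, the blind forecast that H7-C7 would change before H7-C2 along the path stays open: the calculation does not settle it. The forecast that the path would run in one stage holds: along the path the bonds change in one stage.

Then the bonds to look at are H7-C2 and H8-O9, and at 77% of the stretch of the path in which the bonds change, the electronic energy at B3LYP-D3(BJ)/def2-SVP in the gas phase is 21.6 kcal/mol above the complex of the two partners, with H7-C2 at 1.11 Å (bond order 0.83), H8-O9 at 0.98 Å (0.73), H7-C7 at 1.72 Å (0.10), O8-H8 at 1.56 Å (0.13). The path goes on beyond the point at 77% of that stretch: the energy there is still 13.5 kcal/mol above the minimum at the product end of the path. The calculation gives a reaction energy of 8.1 kcal/mol at B3LYP-D3(BJ)/def2-SVP in the gas phase, in electronic energy, between the minima at the two ends of the path.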